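We put the step on the board: `C[Si](C)(C)[C@@H:3]1[C:8](=O)[CH:4]=[C:6]1OC(F)(F)F>>C[Si](C)(C)/[CH:3]=[C:6](/OC(F)(F)F)[CH:4]=[C:8]=O`. The forecaster reasoned at once that opening the four-membered ring should release energy and deliver a conjugated vinylketene. As drawn, from left to right, this step is an electrocyclic ring opening of a cyclobutenone to a vinylketene.

Let us read the drawing slowly, atom by atom. On the left stands a ring of four carbons. Going round it we meet C3, C8, C4 and C6. C8 carries the carbonyl oxygen. C3 carries the trimethylsilyl group and one hydrogen. C6 carries the trifluoromethoxy group, and a double bond joins C4 to C6. On the right the ring is gone and we have an open chain. C8-C3 breaks. C6-C3 rises to a double bond, C4-C6 drops to a single bond, and C8-C4 rises to a double bond. So C8 ends as the central carbon of the ketene, with oxygen on one side and C4 on the other, and C3 ends as the terminal carbon of the chain, joined to C6.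

We stay with the structures alone for a moment and follow the forecaster through the substituents. The forecaster judged that the trimethylsilyl group on C3 should weaken the breaking bond slightly. It reasoned that the trifluoromethoxy group on C6 should feed electron density from its oxygen lone pair into the forming diene. It thought that the fluorines would temper this donation and leave it standing. The forecaster concluded that both effects should bring the barrier somewhat below that of the parent cyclobutenone.

The forecaster expected C8-C3 to be noticeably stretched at the transition state and to stop short of a wide gap. It reasoned that the breaking of that bond should be coupled to rotation at C3 and should trail it. The forecaster argued that a step releasing energy should reach its transition state early. It pictured the geometry at that point as closer to the closed ring.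

Now we turn to the calculation and begin with the height of the pass between these two structures. Before any energy goes on the board, energies are given in electronic energy at ωB97M-V/def2-TZVP//B3LYP-D3(BJ)/def2-SVP in the gas phase, unless something else is named, and a barrier is counted from the minimum at the reactant end of the path. Along the way from ring to chain, the path runs in one stage. How high is the pass?

Keeping the structures of the saddle point and of the minima on both sides as B3LYP-D3(BJ)/def2-SVP gave them, the barrier in electronic energy above the minimum at the reactant end of the path in the gas phase is 19.7 kcal/mol at B3LYP-D3(BJ)/def2-SVP, 22.4 kcal/mol at M06-2X/6-311+G(d,p), 23.1 kcal/mol at PBE0-D3(BJ)/def2-SVP, 25.6 kcal/mol at ωB97X-D/def2-SVP and 22.3 kcal/mol at ωB97M-V/def2-TZVP. The blind forecast of 25.0 kcal/mol for the barrier in electronic energy above the minimum at the reactant end of the path at ωB97M-V/def2-TZVP//B3LYP-D3(BJ)/def2-SVP in the gas phase was 2.7 kcal/mol too high.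

What about the far end of the path? Next comes a 2.5 kcal/mol reaction energy in electronic energy between the minima at the two ends of the path at ωB97M-V/def2-TZVP//B3LYP-D3(BJ)/def2-SVP in the gas phase.

And what does a surrounding medium do to the climb? Going from the gas phase to the SMD (solvation model based on density) continuum model of toluene at B3LYP-D3(BJ)/def2-SVP, in electronic energy, raises the barrier, counted from the reactant at its lowest located minimum, by 1.3 kcal/mol. Going from the gas phase to a conductor-like polarizable continuum model of acetonitrile at B3LYP-D3(BJ)/def2-SVP, in electronic energy, raises the barrier, counted from the reactant at its lowest located minimum, by 1.8 kcal/mol. Going from the gas phase to the SMD (solvation model based on density) continuum model of acetonitrile at B3LYP-D3(BJ)/def2-SVP, in electronic energy, raises the barrier, counted from the reactant at its lowest located minimum, by 2.0 kcal/mol.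

Back to the board and the atoms themselves, starting with the bond that has to go. The optimised structures have C8-C3 measuring 1.58 Å at the reactant end of the path and C8-C3 measuring 2.15 Å at the transition state. The forecast of 2.10 Å for C8-C3 was 0.05 Å too short, which counts as a hit.

For the electrons we need one convention: the bond orders are of Wiberg's kind, in the IAO basis and the charges are IAO charges, at B3LYP-D3(BJ)/def2-SVP. Around the ring the saddle point shows a C8-C3 bond order of 0.40 at the transition state and a C8-C4 bond order of 1.34. Beside these stand a C6-C3 bond order of 1.33 and a C4-C6 bond order of 1.33.

Now the two carbons that part company. The carbonyl carbon has 0.39 e on C8 at the reactant end of the path, then 0.42 e on C8 at the transition state. Its partner, the carbon with the silyl group, has -0.45 e on C3 at the reactant end of the path, then -0.53 e on C3 at the transition state.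

How far along is the breaking bond at the saddle point? C8-C3 stands at 59% of its change in bond order. As to where the saddle point sits along the path, the blind forecast that the transition state would be early does not hold: the transition state is central.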